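The forecaster saw a drawing, the list of bonds that change, the level and the medium, and it saw no number of the calculation. The reaction as drawn is `CO[C:5]1=[C:4](F)[CH2:8][O:1][C:9](=O)[CH2:7]1>>CO[C:5]([C:4](F)=[CH2:8])=[CH2:7].O=[C:9]=[O:1]`. As drawn, from left to right, this step is a retro-hetero-Diels-Alder loss of carbon dioxide from a 3,6-dihydro-2-pyranone to a diene.

The starting ring has six atoms, in the order C7, C5, C4, C8, O1, C9. C5 carries the methoxy group and C4 the fluorine, with a double bond between them. C9 is the carbonyl carbon, and C7 and C8 are the two methylene carbons. C7-C9 and C8-O1 break, and the ring opens into two molecules. C7-C5 and C4-C8 each rise to a double bond, C5-C4 drops to a single bond, and O1-C9 rises to a double bond. That gives the diene and carbon dioxide.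

The forecaster reasoned that the two sigma bonds would break at once. It argued that the release of carbon dioxide should make the step exothermic overall, but that the double rupture should still demand its price in enthalpy. The forecaster judged C8-O1 the weaker of the two bonds. It reasoned that partial heterolysis there would put positive character on C8, and that the methoxy group on C5 would help carry it. It expected O1 to take up the developing negative charge comfortably. The forecaster thought that C7-C9 would break more reluctantly, since C7 would be a plain methylene. So C8-O1 should run ahead of C7-C9 and should be the longer bond at the transition state. The forecaster concluded that the price in enthalpy and the exothermic outcome should put the transition state roughly midway along the path, which it called central.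

The computed saddle point has a single imaginary frequency of 394i cm-1. The path runs in one stage. Of the stretching of the two breaking bonds in the imaginary mode, C8-O1 makes up 78%.

Along the path the carbon-carbon bond goes from C7-C9 at 1.52 Å at the reactant end of the path to C7-C9 at 1.66 Å at the transition state. The forecast of 2.05 Å for C7-C9 was 0.39 Å too long. The carbon-oxygen bond runs from C8-O1 at 1.42 Å at the reactant end of the path to C8-O1 at 2.15 Å at the transition state. On this bond, the forecast of 2.25 Å for C8-O1 was 0.10 Å too long, which counts as a hit.

The question now is how far each bond has come, and charges are IAO charges and bond orders are Wiberg bond orders in the IAO basis, at B3LYP-D3(BJ)/def2-SVP. The two breaking bonds show a C7-C9 bond order of 0.75 at the transition state and a C8-O1 bond order of 0.31. The three bonds that end up double show a C7-C5 bond order of 1.14, a C4-C8 bond order of 1.47 and an O1-C9 bond order of 1.44. Next comes a C5-C4 bond order of 1.29. Along the path C7-C9 lags behind C8-O1. C7-C9 has made 22% of its change in bond order at the transition state, and C8-O1 has made 67% of its change in bond order. On average the two breaking bonds stand at 45% of their change in bond order. The blind forecast that the transition state would be central holds: the saddle point is central.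

That leaves the energy of the step. Barriers are counted from the minimum at the reactant end of the path; unless something else is named they are given in enthalpy, in the gas phase, at ωB97M-V/def2-TZVP//B3LYP-D3(BJ)/def2-SVP. The two ends of the path are separated by a -10.0 kcal/mol reaction energy in enthalpy between the minima at the two ends of the path at ωB97M-V/def2-TZVP//B3LYP-D3(BJ)/def2-SVP in the gas phase. On the geometries optimised at B3LYP-D3(BJ)/def2-SVP, the saddle point's and those of the minima on both sides, the barrier in enthalpy above the minimum at the reactant end of the path in the gas phase comes to 27.9 kcal/mol at B3LYP-D3(BJ)/def2-SVP, 26.8 kcal/mol at B3LYP-D3(BJ)/6-31G(d), 25.4 kcal/mol at B3LYP-D3(BJ)/def2-TZVP, 32.1 kcal/mol at ωB97X-D/def2-TZVP and 32.6 kcal/mol at ωB97M-V/def2-TZVP. The blind forecast of 41.0 kcal/mol for the barrier in enthalpy above the minimum at the reactant end of the path at ωB97M-V/def2-TZVP//B3LYP-D3(BJ)/def2-SVP in the gas phase was 8.4 kcal/mol too high.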